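Which bonds change in the step `N#C[C:6]1=[C:1](c2ccc(Cl)cc2)[C@H:5]2O[C@@H:4]1[CH:3]=[CH:7]2>>N#C[C:6]#[C:1]c1ccc(Cl)cc1.o1[cH:5][cH:7][cH:3][cH:4]1`, and how high is its barrier? In the left-hand structure, C6 bears the cyano group, C1 bears a para-chlorophenyl group, and a double bond joins these two carbons. C5 and C4 bear one hydrogen each and are both bonded to the same bridging oxygen. C3 and C7 are joined by the second carbon-carbon double bond and bear one hydrogen each. As drawn, from left to right, this step is a retro-Diels-Alder loss of an alkyne from a 7-oxanorbornadiene to a furan.

The reactant `N#C[C:6]1=[C:1](c2ccc(Cl)cc2)[C@@H:5]2[CH:7]=[CH:3][C@H:4]1O2` is a bicycle: its six-membered carbon ring runs through C1, C6, C4, C3, C7 and C5, and the oxygen spans C4 and C5. Two five-membered rings share that oxygen: one holds C1 and C6, the other holds C3 and C7. C4 and C5 are the bridgehead carbons, with C4 bonded to C6 and C3, and C5 bonded to C1 and C7. The cyano-bearing carbon C6 is therefore attached to one bridgehead, and the aryl-bearing carbon C1 to the other.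

Two carbon-carbon bonds break in this step: C5-C1 and C4-C6. Both carbon-oxygen bonds stay in place. C6-C1 rises to a triple bond, C5-C7 and C3-C4 each rise to a double bond, and C7-C3 drops to a single bond. C6 and C1 leave as the alkyne `N#C[C:6]#[C:1]c1ccc(Cl)cc1`, whose new triple bond carries the cyano group on C6 and the para-chlorophenyl group on C1. C5, C7, C3 and C4 remain with the oxygen as the five-membered ring of the furan `[cH:3]1[cH:7][cH:5]o[cH:4]1`, in which C5 and C4 stand next to the oxygen.

Gas phase, electronic energies, barriers from the reactant at its lowest located minimum; the geometries come from B3LYP-D3(BJ)/def2-SVP. The barrier of this step: 35.6 kcal/mol at M06-2X/def2-TZVP; 39.9 kcal/mol at ωB97M-V/def2-TZVP; the move, +4.3 kcal/mol. Over 193 steps of the class, computed alike, that change has a median of +3.8 kcal/mol; its middle eight tenths run from +3.3 kcal/mol to +4.4 kcal/mol: this step lies inside that span. For a next step of this class computed alike: add the class's median to the barrier at M06-2X/def2-TZVP and allow for 0.6 kcal/mol: in eight of ten or more of these steps the sum lay that near the barrier at ωB97M-V/def2-TZVP. On this step itself 35.6 kcal/mol with the median added gives 39.4 kcal/mol, 0.5 kcal/mol from the 39.9 kcal/mol at ωB97M-V/def2-TZVP: within that allowance; without the median added the miss is 4.3 kcal/mol; this step is itself among the 193 steps counted.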